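A: Begin with the groups around the reacting atoms in the reaction as drawn: `C1C(c2c(c(c(C)cc2)CO)[C@]1(C[OH:1])C)(C)C.c1c(cc[n+:2](c1)[C:6](C(C)C)=O)N1CCCC1.O=[C:9](C(C)C)[O-:3]>>[C:6]([O:1]C[C@]1(C)c2c(CO)c(ccc2C(C)(C1)C)C)(=O)C(C)C.O=[C:9]([OH:3])C(C)C.C1CCN(C1)c1cc[n:2]cc1`. O1 is the hydroxyl oxygen of the substrate, and it carries H1. Its methylene group hangs on a ring carbon that also bears a methyl group, and that carbon belongs to a five-membered ring fused to the benzene ring.

B: The substrate has a second hydroxyl group. What about that one?

A: It sits in a hydroxymethyl group on the benzene ring, and it appears unchanged in the product.

B: And the partners of the substrate?

A: C6 is a carbonyl carbon bearing an isopropyl group, and it is bonded to N2, the positively charged nitrogen of the isobutyryl pyrrolidinopyridinium. The pyrrolidine nitrogen stands para to N2. O3 is the negatively charged oxygen of the isobutyrate, attached to C9.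

A: What happens here is an acyl transfer from an acyl pyridinium ion to an alcohol, with a carboxylate taking the proton.

B: Then O1-C6 forms and C6-N2 breaks, while H1-O3 forms and O1-H1 breaks. How long is each of these at the saddle point? Does H1 stand nearer O1 or O3?

A: The bonds that break appear in the reactants with C6-N2 of length 1.48 Å at the reactant end and O1-H1 measuring 1.00 Å at the start of the path. The saddle point shows lengths of 1.94 Å for O1-C6 and 1.24 Å for H1-O3 and 1.53 Å for C6-N2 and 1.18 Å for O1-H1. The bonds that form appear in the products with an O1-C6 length of 1.36 Å at the path's end and H1-O3 measuring 0.98 Å at the path's product end.

B: Lengths of different bonds are hard to set side by side. What do the bond orders say?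

A: Throughout, Wiberg bond orders are those of GFN2-xTB. The bonds that form show an O1-C6 bond order of 0.35 at the transition state and an H1-O3 bond order of 0.39. The bonds that break show a C6-N2 bond order of 0.82 and an O1-H1 bond order of 0.44. The isobutyrate carries a C9-O3 bond order of 1.35.

B: Now the energy. How high does the barrier lie, and what is the reaction energy?

A: Gas-phase electronic energy is meant, counted from the minimum at the start of the path; at the reactant end the molecules lie together as a single complex. Coordinates and energies are those of a neural network potential named OrbMol v2. The potential imitates ωB97M-V/def2-TZVPD. A small network taught on similar steps at the potential's target DFT level corrected the electronic energies. The climb comes out as a 5.0 kcal/mol barrier. The step comes with an energy of reaction of -18.4 kcal/mol, from one end of the path to the other, with the products still together as one complex. One conformer and arrangement of the partners was followed, and a lower one is not ruled out. Zero-point energy is not part of the electronic energies, and a hydrogen moves in this step. At the end of this path the pyridine has left the carbon; a shallow tetrahedral adduct on the way is not ruled out at the reference level.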